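Question: how high is the barrier of the step `CC(C)(C)[S@@:3](=[O:7])[S:2][CH2:8]c1ccccc1>>CC(C)(C)[S:3][OH:7].c1ccc([CH:8]=[S:2])cc1`, and what does that figure stand for?

S3 bears a tert-butyl group and O7 and is bonded to S2, and S2 is bonded to C8, which bears a phenyl ring and H8. In the drawing, H8-O7 forms, while H8-C8 and S2-S3 break. C8-S2 rises to a double bond and S3-O7 drops to a single bond. At the transition state the reacting atoms form a ring of five atoms. The step drawn here, read from left to right, is a syn elimination of a thiosulfinate over five centres, giving a thiocarbonyl compound and a sulfenic acid.

The forecaster reasoned that a sulfur-sulfur bond was intrinsically weaker than a carbon-sulfur bond. It expected the barrier to sit lower for that reason. The phenyl ring should help by spreading out what builds up on the benzylic carbon. For the overall balance, the forecaster reasoned that a strong oxygen-hydrogen bond would be set against a weak carbon-sulfur pi bond. It concluded that the step would be uphill in electronic energy. Conjugation of the thiocarbonyl product with the ring should moderate that climb.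

The setting, unless another is named: electronic energy, ωB97M-V/def2-TZVP//B3LYP-D3(BJ)/def2-SVP, the gas phase, with a barrier measured from the reactant at its lowest located minimum.

The step meets a 24.9 kcal/mol barrier in electronic energy above the reactant at its lowest located minimum at ωB97M-V/def2-TZVP//B3LYP-D3(BJ)/def2-SVP in the gas phase. Turning to the height of the saddle point, the blind forecast of 27.0 kcal/mol for the barrier in electronic energy above the reactant at its lowest located minimum at ωB97M-V/def2-TZVP//B3LYP-D3(BJ)/def2-SVP in the gas phase lies 2.1 kcal/mol over the calculated value.

The enthalpy of activation is the heat content of the saddle point minus that of the reactant, with zero-point and thermal motion included. The first correction brings a 21.5 kcal/mol barrier in electronic energy with zero-point energy above the reactant at its lowest located minimum at ωB97M-V/def2-TZVP//B3LYP-D3(BJ)/def2-SVP in the gas phase. Next comes a 21.1 kcal/mol barrier in enthalpy above the reactant at its lowest located minimum at ωB97M-V/def2-TZVP//B3LYP-D3(BJ)/def2-SVP in the gas phase. The step then shows a 22.0 kcal/mol barrier in free energy (harmonic, 1 atm) above the reactant at its lowest located minimum at ωB97M-V/def2-TZVP//B3LYP-D3(BJ)/def2-SVP in the gas phase. Another treatment of the low modes gives a 21.8 kcal/mol barrier in free energy (low modes after Grimme, 1 atm) above the reactant at its lowest located minimum at ωB97M-V/def2-TZVP//B3LYP-D3(BJ)/def2-SVP in the gas phase. Changing the standard state gives a 22.0 kcal/mol barrier in free energy (harmonic, 1 M) above the reactant at its lowest located minimum at ωB97M-V/def2-TZVP//B3LYP-D3(BJ)/def2-SVP in the gas phase and a 21.8 kcal/mol barrier in free energy (low modes after Grimme, 1 M) above the reactant at its lowest located minimum at ωB97M-V/def2-TZVP//B3LYP-D3(BJ)/def2-SVP in the gas phase.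

The geometries can stay fixed while the method changes. Across the methods, the barrier in electronic energy above the reactant at its lowest located minimum in the gas phase, always with the saddle point and the minima on both sides as optimised at B3LYP-D3(BJ)/def2-SVP, comes to 14.8 kcal/mol at B3LYP-D3(BJ)/def2-SVP, 21.5 kcal/mol at B3LYP-D3(BJ)/def2-TZVP, 22.8 kcal/mol at M06-2X/def2-TZVP, 20.9 kcal/mol at ωB97X-D/6-311+G(d,p) and 24.9 kcal/mol at ωB97M-V/def2-TZVP. Counted as shifts, with B3LYP-D3(BJ)/def2-SVP as the reference, B3LYP-D3(BJ)/def2-TZVP//B3LYP-D3(BJ)/def2-SVP gives a barrier, counted from the reactant at its lowest located minimum, that is 6.7 kcal/mol higher, in electronic energy in the gas phase. The second shift runs the same way: with B3LYP-D3(BJ)/def2-SVP as the reference, M06-2X/def2-TZVP//B3LYP-D3(BJ)/def2-SVP gives a barrier, counted from the reactant at its lowest located minimum, that is 8.0 kcal/mol higher, in electronic energy in the gas phase. Last in that series, with B3LYP-D3(BJ)/def2-SVP as the reference, ωB97X-D/6-311+G(d,p)//B3LYP-D3(BJ)/def2-SVP gives a barrier, counted from the reactant at its lowest located minimum, that is 6.1 kcal/mol higher, in electronic energy in the gas phase.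

Solvent comes last: at B3LYP-D3(BJ)/def2-SVP, in electronic energy, a conductor-like polarizable continuum model of acetonitrile in place of the gas phase moves the barrier, counted from the reactant at its lowest located minimum, by 0.8 kcal/mol: the two values count as about the same. In the same vein, at B3LYP-D3(BJ)/def2-SVP, in electronic energy, the SMD (solvation model based on density) continuum model of acetonitrile in place of the gas phase moves the barrier, counted from the reactant at its lowest located minimum, by 0.3 kcal/mol: the two values count as about the same. Toluene offers two further cases. At B3LYP-D3(BJ)/def2-SVP, in electronic energy, a conductor-like polarizable continuum model of toluene in place of the gas phase moves the barrier, counted from the reactant at its lowest located minimum, by 0.4 kcal/mol: the two values count as about the same. At B3LYP-D3(BJ)/def2-SVP, in electronic energy, the SMD (solvation model based on density) continuum model of toluene in place of the gas phase moves the barrier, counted from the reactant at its lowest located minimum, by 0.0 kcal/mol: the two values count as about the same.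

The step leads on to its products. The path shows a 14.3 kcal/mol reaction energy in electronic energy between the minima at the two ends of the path at ωB97M-V/def2-TZVP//B3LYP-D3(BJ)/def2-SVP in the gas phase. It also shows a 4.7 kcal/mol reaction energy in electronic energy between the minima at the two ends of the path at B3LYP-D3(BJ)/def2-SVP in the gas phase. The step carries an 18.1 kcal/mol reaction energy in electronic energy between the separate, relaxed molecules of the two sides at ωB97M-V/def2-TZVP//B3LYP-D3(BJ)/def2-SVP in the gas phase. The blind forecast of 12.0 kcal/mol for the reaction energy in electronic energy between the separate, relaxed molecules of the two sides at ωB97M-V/def2-TZVP//B3LYP-D3(BJ)/def2-SVP in the gas phase lies 6.1 kcal/mol under the calculated value.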